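`[CH3:3][OH:1].CC(C)[N:9]=[C:5](C)C`

On the left of the drawing, C3 bears O1 and three hydrogens, H3 among them, O1 bears H1, the imine carbon C5 carries two methyl groups, and N9 carries an isopropyl group: `[CH3:3][OH:1].CC(C)[N:9]=[C:5](C)C>>[CH2:3]=[O:1].CC(C)[NH:9][CH:5](C)C`.

The step drawn here, read from left to right, is an uncatalysed transfer of two hydrogens from an alcohol to an imine.

The alcohol is methanol and the imine is the isopropyl imine of acetone; the products are formaldehyde and diisopropylamine. H3 passes from C3 to C5: H3-C3 breaks and H3-C5 forms. H1 passes from O1 to N9: O1-H1 breaks and H1-N9 forms. C3-O1 rises to a double bond, the carbon-oxygen bond of formaldehyde. C5-N9 drops to a single bond, the carbon-nitrogen bond of the amine. C5 ends bonded to the former H3, N9 and its two methyl groups; N9 ends bonded to the former H1, C5 and the isopropyl group.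

Barriers are heights above the separated molecules; the geometries are those optimised in the gas phase, and a solvent model enters by single-point energies on them; all barriers rest on electronic energies from B3LYP-D3(BJ)/def2-SVP. In the gas phase this step's barrier is 17.8 kcal/mol; in a conductor-like polarizable continuum model of toluene it is 18.4 kcal/mol: the change of medium shifts the barrier by +0.6 kcal/mol. Taking the 167 counted steps of the class together, a median shift of +0.8 kcal/mol is found, and a span of +0.4 kcal/mol to +1.1 kcal/mol for eight of ten; this step belongs to those counted and lies within that span. With a further step of the class in view, its barrier in the gas phase plus 0.8 kcal/mol stands for the one in the conductor-like model of toluene, the margin being 0.4 kcal/mol (so far does the span reach from its median); what the margin covers is the shift's spread among the counted steps, not a model's error. On the present step 17.8 kcal/mol plus 0.8 kcal/mol comes out at 18.6 kcal/mol; the barrier computed in the conductor-like model of toluene is 18.4 kcal/mol, a distance of 0.2 kcal/mol, inside the margin; the barrier in the gas phase, left as it is, lies 0.6 kcal/mol from the value computed in the conductor-like model of toluene. This step's gas-phase barrier is better taken from ωB97M-V/def2-TZVP, which on the same geometries gives 28.6 kcal/mol.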